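Start with the drawing, all of you: `O=c1o[cH:9][cH:2][cH:8][cH:6]1.CN(C)/[CH:3]=[CH:4]/C#N>>CN(C)[C@@H:3]1[C@@H:9]2OC(=O)[C@@H:6]([CH:8]=[CH:2]2)[C@H:4]1C#N`. As drawn, from left to right, this step is a Diels-Alder reaction of a 2-pyrone with an alkene.

What sits on the reacting atoms? In the pyrone, C9 carries the ring oxygen, and C6 is bonded to the carbonyl carbon of the ring. Between these two ends lie C2 and C8. In the alkene, C3 carries a dimethylamino group and C4 carries a cyano group. Each of the four carbons C9, C6, C3 and C4 also bears one hydrogen.

Now turn to the product side. Which bonds are new? C6-C4 forms, joining the cyano-bearing carbon to the carbon beside the carbonyl. C9-C3 forms, joining the amino-bearing carbon to the carbon on the ring oxygen. Which bonds are gone? No link between two atoms is lost altogether, but the drawn double bonds shift. C4-C3 drops to a single bond. C2-C9 drops to a single bond. C6-C8 drops to a single bond. C8-C2 rises to a double bond.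

What molecule do you have now? It is a bridged lactone with C9 and C6 as bridgeheads. Three bridges join them: the ring oxygen with the carbonyl carbon, the alkene carbons C2 and C8, and the saturated pair C3 and C4.

A reaction energy is the difference between the separate, relaxed molecules of the two sides; both levels are run on one set of geometries, from B3LYP-D3(BJ)/def2-SVP; the comparison is of electronic energies in the gas phase. At B3LYP-D3(BJ)/def2-SVP this step's reaction energy is -9.3 kcal/mol; at ωB97M-V/def2-TZVP it is -16.6 kcal/mol: the reaction energy shifts by -7.3 kcal/mol. For this class (317 counted steps), the median shift is -5.2 kcal/mol and eight of ten fall between -6.4 kcal/mol and -4.2 kcal/mol; among those counted, this step lies under that span. For a further step of this class, take 5.2 kcal/mol off its reaction energy at B3LYP-D3(BJ)/def2-SVP to estimate the one at ωB97M-V/def2-TZVP, usually to within 1.2 kcal/mol, as far as that span reaches from the median; such a margin covers the move from one level to the other and says nothing of the error left at the second. On this step: -9.3 kcal/mol less 5.2 kcal/mol gives -14.5 kcal/mol; the calculation at ωB97M-V/def2-TZVP has -16.6 kcal/mol; the two values lie 2.1 kcal/mol apart, outside the margin.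

How often such an estimate holds was counted on some computed cases of the class; for further cases it may hold less often.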